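`O=[C:1]=[CH:4]Cl.FC[CH:6]=[O:9]`

The bonds to be made and changed lie between C1, C4, C6 and O9 in `O=[C:1]=[CH:4]Cl.FC[CH:6]=[O:9]>>O=[C:1]1[C@@H:4](Cl)[C@H:6](CF)[O:9]1`. As drawn, from left to right, this step is a [2+2] cycloaddition of a ketene with a carbonyl compound to a beta-lactone.

The two bonds to make are C4-C6 and C1-O9. As drawn, C4 and C6 sit in separate molecules, and so do C1 and O9. The ketene is `O=[C:1]=[CH:4]Cl`, chloroketene, a chain of three heavy atoms: an unlabelled oxygen, then C1, then C4, joined by two double bonds. C1 carries nothing beyond those two double bonds. C4 also carries a chlorine and one hydrogen. The carbonyl compound is `[O:9]=[CH:6]CF`, fluoroacetaldehyde. Its C6 has a double bond to O9, one hydrogen and a fluoromethyl group, and O9 bears nothing else.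

C4-C6 forms, joining the chlorine-bearing carbon to the aldehyde carbon. C1-O9 forms, joining the middle carbon of the ketene to the aldehyde oxygen. C4-C1 drops to a single bond, and C6-O9 drops to a single bond. The double bond from C1 to the unlabelled oxygen stays in place, and so do the carbon-chlorine and carbon-fluorine bonds. No bond breaks outright and no atom leaves.

What is new in the product `O=[C:1]1[O:9][C@@H:6](CF)[C@@H:4]1Cl` is a four-membered ring of three carbons and one oxygen. C1 now bears its carbonyl oxygen and O9, C4 bears the chlorine and a hydrogen, and C6 bears the fluoromethyl group and a hydrogen. C4 and C6 are stereocentres, each drawn with a set configuration.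

Both barriers count from the separated molecules, at B3LYP-D3(BJ)/def2-SVP in the gas phase, with geometries and harmonic frequencies of that level; in this class two molecules meet at the saddle point. The energy that vibrations keep at absolute zero, the zero-point energy, differs between starting point and saddle point: that difference is added. 13.5 kcal/mol in electronic energy, 15.3 kcal/mol with zero-point energy: a correction of +1.8 kcal/mol. In the 380 reactions counted for this class the median correction is +1.6 kcal/mol, four in five from +1.2 kcal/mol to +1.9 kcal/mol. Adding 1.6 kcal/mol to the electronic barrier of each of these reactions gave the one with zero-point energy to within 0.4 kcal/mol in at least four cases in five: the margin to keep. Here: 15.1 kcal/mol by the sum, 15.3 kcal/mol by the calculation: 0.2 kcal/mol apart, inside the margin.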